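In `CC(=O)c1ccc([C-:2]([CH:7]=[CH2:4])[N+:3](C)=[CH2:9])cc1>>CC(=O)c1ccc([C:2]2=[CH:7][CH2:4][CH2:9][N:3]2C)cc1`, C2 carries three partners and no hydrogen: a benzene ring with an acetyl group in the para position, a vinyl group made up of C7 and C4, and N3. N3 also holds a methyl group and is doubly bonded to C9. C7 carries one hydrogen, while C4 and C9 each carry two hydrogens and no other substituent.

As drawn, from left to right, this step is a 1,5-electrocyclisation of a C-vinyl azomethine ylide.

On the left stands one open-chain molecule with two formal charges on neighbouring atoms, negative on C2 and positive on N3. Its reacting chain of five atoms runs C4, C7, C2, N3, C9, with a methylene carbon at each end. On the right stands a neutral molecule with a five-membered ring of four carbons and one nitrogen. The new bond is C4-C9, which forms between the two methylene ends and closes the ring. The drawing shows no atom losing its bond to a partner: the changes in the other bonds of the chain are changes of bond order. C2-C7 rises to a double bond, the one double bond of the new ring. C7-C4 drops to a single bond. N3-C9 drops to a single bond. In the product, C2 bears the substituted benzene ring and is bonded to N3, which keeps its methyl group as a neutral ring nitrogen.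

Both levels are run on one set of geometries, from B3LYP-D3(BJ)/def2-SVP; by reaction energy is meant the difference between the reactant and the product, each at its lowest located minimum; the comparison is of electronic energies in the gas phase. This step's reaction energy is -37.4 kcal/mol at B3LYP-D3(BJ)/def2-SVP and -35.1 kcal/mol at B3LYP-D3(BJ)/def2-TZVP: the reaction energy shifts by +2.3 kcal/mol. Within the class, over 124 counted steps, the median shift is +2.9 kcal/mol, with eight of ten between +2.3 kcal/mol and +3.9 kcal/mol; among those counted, this step lies at the lower end of that span. As to a further step of the class, its reaction energy at B3LYP-D3(BJ)/def2-SVP plus 2.9 kcal/mol stands for the one at B3LYP-D3(BJ)/def2-TZVP, with a margin of 1.0 kcal/mol, as far as that span reaches from the median; that margin is on the change of level alone. Worked on this step, -37.4 kcal/mol plus 2.9 kcal/mol makes -34.5 kcal/mol; the value computed at B3LYP-D3(BJ)/def2-TZVP is -35.1 kcal/mol, a gap of 0.6 kcal/mol, inside the margin. B3LYP-D3(BJ)/def2-TZVP puts this step's reaction energy too high: on the same geometries ωB97M-V/def2-TZVP gives -45.9 kcal/mol.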